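`C[CH:9]=[N+:8]=[N-:1].CC[C:4]#[CH:6]`

The diazo carbon C9 carries one hydrogen and a methyl group in `CC=[N+]=[N-]`, and a phenyl group takes the place of the methyl group in `[N-]=[N+]=Cc1ccccc1`. The alkyne partner in both is `[CH:6]#[C:4]CC`, whose internal carbon C4 bears an ethyl group while the terminal carbon C6 bears a hydrogen. The reaction of the methyl member, as drawn, is `C[CH:9]=[N+:8]=[N-:1].CC[C:4]#[CH:6]>>CC[C:4]1=[CH:6][N:1]=[N:8][C@H:9]1C`. Two bonds form: C9-C4 and N1-C6. C9-N8 drops to a single bond, and C4-C6 goes from a triple to a double bond. The product `CC[C:4]1=[CH:6][N:1]=[N:8][C@H:9]1C` holds a five-membered ring of C4, C6, N1, N8 and C9. The varied group stands directly on C9, an atom that gains a bond.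

From these structures one would expect the group on C9 to act through conjugation. The forecaster reasoned that a phenyl group would delocalise the negative charge of the carbon end of the dipole into the ring and stabilise the diazo compound. That stabilisation should be partly lost as C9 pyramidalises and bends toward C4. The forecaster expected the ring to twist out of conjugation near the ethyl group and to retain little conjugation to offset the cost. A methyl group would have no such conjugation to give up and should leave the dipole intrinsically reactive. The forecaster concluded that the methyl member would have the lower barrier, and that the phenyl member would lie above it by an amount reflecting lost conjugation and the nearness of the phenyl group to C4.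

Unless the sentence names something else, read every energy as electronic energy at ωB97M-V/def2-TZVP on geometries from B3LYP-D3(BJ)/def2-SVP in the gas phase and every barrier as measured from the separated molecules. The blind forecast that the methyl member would have the lower barrier holds: the barrier in electronic energy above the separated molecules at ωB97M-V/def2-TZVP//B3LYP-D3(BJ)/def2-SVP in the gas phase for the methyl member, 16.0 kcal/mol, is lower than that for the phenyl member, 17.1 kcal/mol. As to the size of the separation, the blind forecast of 2.5 kcal/mol for the gap by which the methyl member would lie below the other, both barriers taken in electronic energy above the separated molecules at ωB97M-V/def2-TZVP//B3LYP-D3(BJ)/def2-SVP in the gas phase, came out 1.4 kcal/mol too large, which counts as a hit. In the calculation, the barrier in electronic energy above the separated molecules at ωB97M-V/def2-TZVP//B3LYP-D3(BJ)/def2-SVP in the gas phase of the phenyl member lies 1.1 kcal/mol above that of the methyl member.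

The transition states come next, starting from C9, the atom that carries the varied group. The bond to ask about there is C9-C4, then N1-C6 at the other end of the dipole. Bond orders are Wiberg bond orders in the IAO basis, at B3LYP-D3(BJ)/def2-SVP. The two members are about the same in the mean share of their change in bond order that the two forming bonds have made, the share of its change in bond order that C9-C4 has made and the share of its change in bond order that N1-C6 has made, all at the transition state. At the transition state of the phenyl member, C9-C4 and N1-C6 are about equally far along. On the evenness of the two forming bonds, the synchronicity at the transition state of the methyl member, 0.89, is smaller than that at the transition state of the phenyl member, 0.95. Along the path, the transition state is early in both members.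

The path ends at the ring of each member, and there the reaction energy in electronic energy between the separate, relaxed molecules of the two sides at ωB97M-V/def2-TZVP//B3LYP-D3(BJ)/def2-SVP in the gas phase for the phenyl member, -53.0 kcal/mol, is higher than that for the methyl member, -58.3 kcal/mol. Finally, the barrier in electronic energy above the separated molecules at B3LYP-D3(BJ)/def2-SVP in the gas phase for the methyl member, 12.9 kcal/mol, and that for the phenyl member, 13.6 kcal/mol, are about the same.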